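What is the barrier of the step `CC(C)/[CH:8]=[S+:7]/[O-:2].C/[CH:6]=[CH:4]/OC(F)(F)F>>CC(C)[C@H:8]1[S:7][O:2][C@@H:4](OC(F)(F)F)[C@@H:6]1C`, and which numbers can stand for it?

In `CC(C)/[CH:8]=[S+:7]/[O-:2]`, C8 carries an isopropyl group and a hydrogen and is doubly bonded to S7, which bears the formal positive charge and carries O2, the atom with the formal negative charge. In `C/[CH:6]=[CH:4]/OC(F)(F)F`, the double bond joins C6, which carries a methyl group, to C4, which carries a trifluoromethoxy group. C8-C6 and O2-C4 are the two new bonds, and they close a ring of five atoms: C8, S7, O2, C4 and C6. C8-S7 drops to a single bond, and C6-C4 drops to a single bond.

The step drawn here, read from left to right, is a 1,3-dipolar cycloaddition of a sulfine (a thiocarbonyl oxide) to an alkene.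

The saddle point in question is the exo one. Endo and exo go by the alkene's methyl group here, and not by its ether group. How high does it stand? From which starting point is that height counted? How much does the number move when the same geometries are taken to other levels, and when a surrounding medium enters?

Unless something else is named, an energy here is an electronic energy at ωB97M-V/def2-TZVP on geometries from B3LYP-D3(BJ)/def2-SVP in the gas phase, and a barrier is counted from the separated molecules. For this saddle point the calculation gives a 19.0 kcal/mol barrier in electronic energy above the separated molecules at ωB97M-V/def2-TZVP//B3LYP-D3(BJ)/def2-SVP in the gas phase.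

The two partners also form a complex, and that minimum at the reactant end of the path is a second starting point. From this zero the same saddle point carries a 24.8 kcal/mol barrier in electronic energy above the complex of the two partners at ωB97M-V/def2-TZVP//B3LYP-D3(BJ)/def2-SVP in the gas phase.

How far apart do the two zeros lie at the level of the geometries? Counted from the complex of the two partners the barrier in electronic energy at B3LYP-D3(BJ)/def2-SVP in the gas phase is 10.2 kcal/mol higher than counted from the separated molecules. One caution: in a basis of this size each partner borrows the other's basis functions once the two are close, which lowers the complex and the transition state by a few kcal/mol against the separated molecules (basis-set superposition).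

Next comes the level of theory, with the geometries held fixed. The barrier in electronic energy above the separated molecules in the gas phase, always with the saddle point and the minima on both sides as optimised at B3LYP-D3(BJ)/def2-SVP, comes to 7.6 kcal/mol at B3LYP-D3(BJ)/def2-SVP, 17.4 kcal/mol at B3LYP-D3(BJ)/def2-TZVP, 7.4 kcal/mol at PBE0-D3(BJ)/def2-SVP and 19.0 kcal/mol at ωB97M-V/def2-TZVP. Set against B3LYP-D3(BJ)/def2-SVP, B3LYP-D3(BJ)/def2-TZVP//B3LYP-D3(BJ)/def2-SVP raises the barrier, counted from the separated molecules, by 9.8 kcal/mol, both in electronic energy in the gas phase. Set against B3LYP-D3(BJ)/def2-SVP, PBE0-D3(BJ)/def2-SVP//B3LYP-D3(BJ)/def2-SVP moves the barrier, counted from the separated molecules, by 0.3 kcal/mol, which counts as about the same, both in electronic energy in the gas phase.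

Last comes the surrounding medium, taken through two continuum models for each of two solvents. Going from the gas phase to a conductor-like polarizable continuum model of acetonitrile at B3LYP-D3(BJ)/def2-SVP, in electronic energy, raises the barrier, counted from the separated molecules, by 2.0 kcal/mol, and going from the gas phase to the SMD (solvation model based on density) continuum model of acetonitrile at B3LYP-D3(BJ)/def2-SVP, in electronic energy, raises the barrier, counted from the separated molecules, by 1.9 kcal/mol. Going from the gas phase to a conductor-like polarizable continuum model of toluene at B3LYP-D3(BJ)/def2-SVP, in electronic energy, raises the barrier, counted from the separated molecules, by 1.1 kcal/mol, and going from the gas phase to the SMD (solvation model based on density) continuum model of toluene at B3LYP-D3(BJ)/def2-SVP, in electronic energy, raises the barrier, counted from the separated molecules, by 1.7 kcal/mol.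

Where does the step lead? The ring `CC(C)[C@H:8]1[S:7][O:2][C@@H:4](OC(F)(F)F)[C@@H:6]1C` stands at the end of the path. The path shows a reaction energy in electronic energy between the minima at the two ends of the path at B3LYP-D3(BJ)/def2-SVP in the gas phase that comes to -38.2 kcal/mol. The step has a reaction energy in electronic energy between the minima at the two ends of the path at ωB97M-V/def2-TZVP//B3LYP-D3(BJ)/def2-SVP in the gas phase that comes to -33.8 kcal/mol.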